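Chlorine sits on one reacting carbon and a methyl group on the other in `C[CH2:1][C:4]Cl>>C/[CH:1]=[CH:4]\Cl`. As drawn, from left to right, this step is a 1,2-shift of hydrogen in a singlet carbene. On the left stands the carbene `C[CH2:1][C:4]Cl`: C4 carries two bonds as drawn, one to the chlorine and one to C1. C1 is a methylene carbon, bonded to C4, to the methyl group and to two hydrogens, of which H1 is the one that reacts. On the right stands the alkene `C/[CH:1]=[CH:4]\Cl`, a chloropropene. Its C4 carries the chlorine and the former H1, its C1 carries the methyl group and one hydrogen, and the chlorine and the methyl group are drawn on the same side of the double bond. H1-C4 is the new bond on the product side. H1-C1 is gone. C1-C4, single on the left, rises to a double bond. The energies are electronic, in the gas phase; one set of geometries, optimised at B3LYP-D3(BJ)/def2-SVP, serves both levels; reaction energies are differences between the reactant and the product, each at its lowest located minimum. From M06-2X/def2-TZVP to ωB97M-V/def2-TZVP this step's reaction energy goes from -61.6 kcal/mol to -59.2 kcal/mol: the reaction energy shifts by +2.4 kcal/mol. Over 117 counted steps of this class, shifts run from +1.8 kcal/mol to +3.1 kcal/mol in eight cases of ten, with a median of +2.5 kcal/mol; this step, one of those counted, lies inside that span. On a further step of the class, its reaction energy at M06-2X/def2-TZVP plus 2.5 kcal/mol stands for the one at ωB97M-V/def2-TZVP, allowing 0.7 kcal/mol, that span's farthest reach from its median; that margin is on the change of level alone. Worked on this step, -61.6 kcal/mol plus 2.5 kcal/mol makes -59.1 kcal/mol; the calculation at ωB97M-V/def2-TZVP has -59.2 kcal/mol; the difference, 0.1 kcal/mol, is inside the margin.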